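The bonds to be made and broken can be read from the labels of this reaction: `C/[N:1]=[CH:5]/[CH:2]=[C:6](/c1ccc(Br)cc1)[O:7][C:4](C)=O>>C[N:1](/[CH:5]=[CH:2]\[C:6](c1ccc(Br)cc1)=[O:7])[C:4](C)=O`. As drawn, from left to right, this step is a 1,5-shift of an acyl group from oxygen to nitrogen. N1-C4 has to form and O7-C4 has to break. One bond is made, one bond is lost, and the remaining changes lie in the chain that joins N1 to O7.

Take the reactant from the nitrogen end. N1 carries a methyl group and is joined by a double bond to C5, a carbon with one hydrogen, and this end of the molecule is an imine. C5 is joined by a single bond to C2, which also carries one hydrogen. C2 is joined by a double bond to C6. C6 has no hydrogen. It carries O7 and a phenyl ring with a bromine atom para to the point of attachment. O7 links C6 to C4, the carbonyl carbon of an acetyl group, so this end of the molecule is an enol ester. C4 also bears a methyl group and its own carbonyl oxygen, and neither of these two bonds is among those that change. N1 and O7 stand at the two ends of the chain, with C5, C2 and C6 between them.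

Along that chain, N1-C5 drops to a single bond, C5-C2 rises to a double bond, C2-C6 drops to a single bond and C6-O7 rises to a double bond. In the product, N1 is an amide nitrogen bearing the acetyl group, and O7 is the oxygen of a ketone at C6.

The geometries come from B3LYP-D3(BJ)/def2-SVP; the barriers, electronic energies in the gas phase, count from the reactant at its lowest located minimum. 7.2 kcal/mol at B3LYP-D3(BJ)/def2-SVP, 10.3 kcal/mol at ωB97M-V/def2-TZVP: this step's barrier moves by +3.1 kcal/mol between the two. That move has a median of +2.3 kcal/mol in its class (64 steps computed alike) and runs from +1.1 kcal/mol to +3.1 kcal/mol in eight of ten: this step lies at the upper edge of that span. Add the class's median to a barrier at B3LYP-D3(BJ)/def2-SVP: in eight of ten or more of these steps the sum lay within 1.2 kcal/mol of the barrier at ωB97M-V/def2-TZVP; on a next step of the class allow for as much. Tried on this step: 9.5 kcal/mol expected, 10.3 kcal/mol found at ωB97M-V/def2-TZVP: off by 0.8 kcal/mol, inside the allowance.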